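The ring of atoms in which the bonds change can be read from the reaction as drawn: `C1CC1[C:1]#[N+:5][O-:4].O=C[C:6](Cl)=[CH2:2]>>O=C[C@@:6]1(Cl)[O:4][N:5]=[C:1](C2CC2)[CH2:2]1`. At the saddle point the reacting atoms C1, N5, O4, C6 and C2 form a ring of five atoms, and the carbonyl of the formyl group is s-cis to the reacting C2-C6 double bond. Three of those atoms come from the nitrile oxide, a chain in which C1 is triply bonded to N5 and N5 is singly bonded to O4. As drawn, N5 bears a formal positive charge and O4 a formal negative one. C1 also carries the cyclopropyl group, and none of the bonds of that group stands among those that change. The other two atoms come from the alkene, where C2 is the unsubstituted methylene end and C6 is the carbon that bears the chlorine and the formyl group. Both substituents are still on C6 in the product, and the carbonyl of the formyl group is drawn the same on both sides.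

The product shows how the two ends of each partner pair up: C1 is joined to C2, and O4 is joined to C6. The carbon end of the chain thus meets the methylene end, and the oxygen end meets the substituted carbon. C6 then carries four different substituents, namely chlorine, the formyl group, O4 and C2. The formal charges on N5 and O4 are gone from the product as drawn.

Each number in a solvent rests on single points at the gas-phase geometries, in electronic energy at B3LYP-D3(BJ)/def2-SVP, and is set against the gas phase; the barrier is counted from the complex of the two partners; up to 0.5 kcal/mol counts as about the same. For this step the calculation finds a barrier of 13.0 kcal/mol in the gas phase. Acetonitrile lowers the barrier by 1.7 kcal/mol in the conductor-like model and lowers it by 2.2 kcal/mol in SMD. Toluene lowers the barrier by 0.9 kcal/mol in the conductor-like model and lowers it by 1.1 kcal/mol in SMD. Acetonitrile leaves the barrier 0.8 kcal/mol below where toluene leaves it, both in the conductor-like model. Charges are IAO charges. The labelled atoms are C1, the carbon bearing the cyclopropyl group, N5 and O4 of the nitrile oxide, and C2 and C6 of the alkene, the methylene end and the carbon bearing chlorine and the formyl group; at them C1-C2 and O4-C6 form, C1-N5 drops to a double bond, C2-C6 drops to a single bond, and O4-N5 is drawn single on both sides. At the transition state the labelled atoms bear about as much charge, signs aside, as at the reactant end of the path. Of every 100 steps computed alike whose labelled atoms bear about as much charge, signs aside, at the transition state, acetonitrile in the conductor-like model lowers the barrier in 51, leaves it about the same in 33 and raises it in 16: this step is one of the 51 with the lower barrier; in SMD acetonitrile lowers this step's barrier.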